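`[BH3-:3][NH3+:8].COC[C:7](c1cccc(Cl)c1)=[O:9]>>[BH2:3][NH2:8].COC[C@H:7](c1cccc(Cl)c1)[OH:9]`

`[BH3-:3][NH3+:8].COC[C:7](c1ccc(F)cc1)=[O:9]>>[BH2:3][NH2:8].COC[C@@H:7](c1ccc(F)cc1)[OH:9]`

The two reactions shown share their class: either one, taken from left to right as drawn, is a transfer of two hydrogens from an amine borane to a carbonyl group.

The 3-chlorophenyl member, drawn first, and the 4-fluorophenyl member, drawn second, differ in one group: the aryl ring on C7, a 3-chlorophenyl ring in the one and a 4-fluorophenyl ring in the other. The left-hand side of each reaction holds two molecules. One is the amine borane, with three hydrogens on B3, three on N8 and a formal charge on each of these two atoms. The other is a ketone, whose carbonyl group joins C7 to O9. The right-hand side also holds two molecules: an uncharged one with two hydrogens on each of B3 and N8, and a secondary alcohol. H3-C7 and H8-O9 are the two bonds present on the right-hand side alone, whereas B3-H3 and H8-N8 are the two that are gone there. C7-O9 drops to a single bond. On the right-hand side, C7 carries four different groups, and each member's alcohol is drawn with a defined configuration at that atom. The aryl ring is bonded directly to C7 on both sides of each reaction, and C7 is an atom whose bonds change. The chlorine and the fluorine stand further off, each on a ring carbon with no bond that changes.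

For both members the reaction energy is taken between the separate, relaxed molecules of the two sides, right-hand side less left-hand side; reactants and products keep the structures optimised at B3LYP-D3(BJ)/def2-SVP, where their harmonic frequencies are computed as well; a difference of 1.0 kcal/mol or less is too close to call; above that, the lower reaction energy is the more negative or less positive one; neither the level nor the medium changes: each number is a reaction energy at B3LYP-D3(BJ)/def2-SVP in the gas phase; in the zero-point-corrected energy each molecule's electronic energy is raised by the zero-point energy of its harmonic vibrations. For the reaction energy in electronic energy the calculation returns -20.1 kcal/mol for the 3-chlorophenyl member and -17.6 kcal/mol for the 4-fluorophenyl member; the two differ by 2.5 kcal/mol, with the 3-chlorophenyl member the lower. In the zero-point-corrected energy the reaction energy of the 3-chlorophenyl member is -18.9 kcal/mol and that of the 4-fluorophenyl member -16.5 kcal/mol, so that the 3-chlorophenyl member lies 2.4 kcal/mol lower. The difference, the 4-fluorophenyl member's reaction energy less the 3-chlorophenyl member's, is itself a reaction energy: that of a formal exchange, the 4-fluorophenyl member's reaction run forwards and the 3-chlorophenyl member's run backwards. Between electronic energy and the zero-point-corrected energy the shifts in reaction energy are +1.2 kcal/mol for the 3-chlorophenyl member, +1.1 kcal/mol for the 4-fluorophenyl member; the difference between the two changes by 0.1 kcal/mol, from +2.5 kcal/mol to +2.4 kcal/mol. In this class, where 271 pairs of 249 reactions are counted, the median shift of a reaction energy is 1.5 kcal/mol in size, the median change of a difference 0.2 kcal/mol; eight in ten differences change by 0.4 kcal/mol or less; of 198 pairs with a lower member in electronic energy, that member is still the lower in the zero-point-corrected energy in 186, the other one in none, and the call is too close in 12; that count includes this pair. In the case of one more pair from this class, no correction is applied: the difference in electronic energy is taken over in the zero-point-corrected energy, and eight times out of ten that misses by 0.4 kcal/mol or less; in 186 of the 198 ranked pairs the lower member stays the same; the 0.2 kcal/mol of a difference compares with 1.5 kcal/mol for a reaction energy on its own: at least double; whether the harmonic treatment is right in itself, these counts do not say. This pair's own difference changes by 0.1 kcal/mol between the two settings, within the rule's 0.4 kcal/mol; in electronic energy as in the zero-point-corrected energy, the lower reaction energy belongs to the 3-chlorophenyl member.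

How often such an estimate holds was counted on some computed cases of the class; for further cases it may hold less often.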